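Student: What can one tell about this methyl shift from the drawings alone, and how does that compare with the calculation?

The forecaster could see the two drawn structures, the list of bonds that change, and the method that was going to be used. It could see nothing of the calculation itself. The reactant is `C[C:9](CC[C:6](C)([NH2:3])[CH3:4])=[O:8]` and the product is `[H]/[N:3]=[C:6](\C)CC[C:9](C)([OH:8])[CH3:4]`. Read side by side, the drawings show four events. C6-C4 breaks and C4-C9 forms, which puts the methyl carbon on the former carbonyl carbon. N3-H3 breaks and O8-H3 forms, which puts the hydrogen on oxygen. C6-N3 rises to a double bond, and C9-O8 drops to a single bond. The six reacting atoms form a ring of six at the transition state.

From this the forecaster reasoned that the costly part would be the methyl group. It argued that a methyl carbon should bridge two carbons with poorer overlap than a hydrogen would, so it expected a very high barrier. The forecaster thought the hydrogen transfer from nitrogen to oxygen would be the easy part. It therefore expected H3 to sit roughly between the two atoms and slightly closer to oxygen. The forecaster judged that the product should lie moderately above the reactant, which it thought would push the saddle point toward the product side. It also expected the methyl migration to be only partly complete there, so it concluded that the transition state as a whole would be central.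

Now to the calculated picture, geometry to begin with. The saddle point shows 2.17 Å for C4-C9 and 1.66 Å for O8-H3 and 2.49 Å for C6-C4 and 1.05 Å for N3-H3 at the transition state. For the bonding behind these distances one convention is needed: charges are IAO charges and bond orders are Wiberg bond orders in the IAO basis, at B3LYP-D3(BJ)/def2-SVP on the data set's geometries. On the carbon side, C6-C4 has made 71% of its change in bond order at the transition state, and C4-C9 has made 42% of its change in bond order. On the hydrogen side, N3-H3 has made 18% of its change in bond order, and O8-H3 has made 15% of its change in bond order. Over the whole ring, the four forming and breaking bonds have made 36% of their change in bond order on average. The methyl carbon carries -0.60 e on C4.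

Next come the energies, and here too a convention stands in front: energies are given in electronic energy at B3LYP-D3/TZVP in the gas phase, unless something else is named, and a barrier is counted from the reactant as the data set optimised it on its own. The energies are the RGD1 data set's own, at B3LYP-D3/TZVP; the set assigned the saddle point to this reaction with a trained classifier and reports no path followed from it at a DFT level; bond orders and charges are ours, at B3LYP-D3(BJ)/def2-SVP on the data set's geometries. The calculation gives a barrier of 67.9 kcal/mol in electronic energy at B3LYP-D3/TZVP in the gas phase (above the reactant as the data set optimised it on its own). Between the two sides it gives a reaction energy in electronic energy at B3LYP-D3/TZVP in the gas phase (between the molecules of the two sides, each as the data set optimised it on its own) that comes to 5.8 kcal/mol. For the way back it gives a reverse barrier in electronic energy at B3LYP-D3/TZVP in the gas phase (above the product as the data set optimised it on its own) that comes to 62.1 kcal/mol.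

That leaves the comparison, item by item. On the barrier: the blind forecast of 62.0 kcal/mol for the barrier in electronic energy at B3LYP-D3/TZVP in the gas phase (above the reactant as the data set optimised it on its own) lies 5.9 kcal/mol under the calculated value. On the bond that H3 gives up: the blind forecast of 1.28 Å for N3-H3 at the transition state is 0.23 Å longer than the calculated value. On the bond that H3 makes: the forecast of 1.22 Å for O8-H3 is 0.44 Å shorter than the calculated value. On the position of the saddle point: the blind forecast that the transition state would be central does not hold: the saddle point is early.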